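The reactant `N[NH:2][NH:7][CH2:1][CH:5]=O` is a chain. A terminal amino group sits on N2, N2 is bonded to N7, N7 to the methylene carbon C1, and C1 to the formyl carbon C5, which carries the carbonyl oxygen. The products are `[NH:7]=[CH2:1]` and `N[NH:2][CH:5]=O`.

Which bonds must change? N2-C5 forms. C1-C5 breaks, and N2-N7 breaks as well. C1-N7, drawn single in the chain, rises to a double bond in the imine. N2, N7, C1 and C5 are the reacting atoms, and they make up a ring of four atoms at the transition state.

What would one expect from these structures alone? The forecaster reasoned that the carbonyl carbon should draw the nitrogen N2 toward it as the opening motion. It reasoned that bonding to C5 would put positive charge on N2 and so weaken N2-N7. That nitrogen-nitrogen bond was expected to change before the carbon-carbon bond C1-C5. The forecaster pictured an attack stage and then a fragmentation stage, and it expected both to pass through a single saddle point. The forecaster argued that a four-center arrangement in which a carbon-carbon bond is cut should cost a good deal of energy, and it guessed the barrier from that. The forecaster judged that the saddle point should sit midway, since bond formation to C5 would be advanced there while C1-C5 would be only partly broken.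

Two conventions come before any number. For the energies, the level is B3LYP-D3(BJ)/def2-SVP in the gas phase and the energies are given in electronic energy, unless something else is named; a barrier is counted from the minimum at the reactant end of the path. For the bonds, bond orders are Wiberg bond orders in the IAO basis.

Where do the three bonds stand near the reactant end of the path? In the calculation, 25% into the stretch of the path in which the bonds change, the electronic energy at B3LYP-D3(BJ)/def2-SVP in the gas phase stands at 25.5 kcal/mol above the minimum at the reactant end of the path; N2-C5 is 1.94 Å long (bond order 0.30), C1-C5 is 1.56 Å long (0.92), N2-N7 is 1.50 Å long (0.93).

The next thing to look at is the top of the profile and where it lies. On its location, the transition state lies at 62% of the stretch of the path in which the bonds change. As to the character of that saddle point, the blind forecast that the transition state would be central holds: judged by how far the bond changes have come, the transition state is central.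

How high is it? The path itself shows a barrier in electronic energy above the minimum at the reactant end of the path at B3LYP-D3(BJ)/def2-SVP in the gas phase that comes to 53.1 kcal/mol. A single-point energy on the same geometries yields a barrier in electronic energy above the minimum at the reactant end of the path at ωB97M-V/def2-TZVP//B3LYP-D3(BJ)/def2-SVP in the gas phase that comes to 60.7 kcal/mol. Set against the height, the blind forecast of 41.0 kcal/mol for the barrier in electronic energy above the minimum at the reactant end of the path at B3LYP-D3(BJ)/def2-SVP in the gas phase lies 12.1 kcal/mol under the calculated value.

How do the bonds stand relative to each other at the top? For the new bond and the carbon-carbon bond, N2-C5 is further along than C1-C5 at the transition state. At the transition state, N2-N7 is further along than C1-C5.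

Where along the path does each bond reach its midpoint? The computed bond orders say that N2-C5 is half changed at 53% of the stretch of the path in which the bonds change, and that N2-N7 is half changed at 58% of that stretch. For the remaining bond, C1-C5 is half changed at 66% of that stretch.

The sequence of the two breaking bonds: the blind forecast that N2-N7 would change before C1-C5 along the path has the numbers leaning in its favor: they put N2-N7 ahead, though not by enough on every measure for a firm call.

The forecast that the path would run in two stages does not hold: the path runs in one stage.

What remains is the product end, where the imine and the formyl hydrazine fragment have parted. There, 100% into the stretch of the path in which the bonds change, the electronic energy at B3LYP-D3(BJ)/def2-SVP in the gas phase stands at 8.6 kcal/mol above the minimum at the reactant end of the path; N2-C5 is 1.41 Å long (bond order 1.06), C1-C5 is 2.62 Å long (0.02), N2-N7 is 2.45 Å long (0.02).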